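The question is how high the barrier is for the step `C[C:2]1=[CH:7][CH2:4][CH:3]=[C:1](Br)[CH2:10]1>>C[c:2]1[cH:7][cH:4][cH:3][c:1](Br)[cH:10]1.[H][H]` and what its transition state looks like. The forecaster could see the structures, the bonds that change, the level and the medium, but it could see no number of the calculation. As drawn, from left to right, this step is a loss of dihydrogen from a cyclohexa-1,4-diene to an arene. The reactant is drawn as a ring of six carbons. C4 carries H4 and C10 carries H10, and each of these two methylene carbons also keeps a second hydrogen. C4 is joined to C7 and C3, and C10 is joined to C2 and C1. The double bonds are drawn between C2 and C7 and between C1 and C3. The methyl group stands on C2 and the bromine on C1. H4-C4 and C10-H10 break, H4-H10 forms, and the ring ends up as the arene `Cc1cccc(Br)c1` beside `[H][H]`.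

The forecaster reasoned that the methyl group and the bromine stood off the reacting carbons and would influence the step only weakly. The forecaster thought the methyl group would be a mild donor. It thought the bromine would be a mild acceptor through its bonds and a weak donor through its lone pair. It expected these effects to largely cancel, and it expected a barrier close to that of the unsubstituted parent diene. The forecaster argued that two strong carbon-hydrogen bonds would have to stretch before the new contact between the hydrogens could repay the cost. It expected the two bonds to stretch roughly symmetrically. The two substituents might add a slight asymmetry, but the forecaster guessed nearly equal breaking distances for H4-C4 and C10-H10. The forecaster concluded that the transition state would be central even for a step it expected to run downhill.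

The answer from the calculation begins with the energy. As a convention, unless something else is named, an energy here is a free energy (low modes after Grimme, 1 M) at ωB97M-V/def2-TZVP on geometries from B3LYP-D3(BJ)/def2-SVP in the gas phase, and a barrier is counted from the minimum at the reactant end of the path. The calculation gives a 48.2 kcal/mol barrier in free energy (low modes after Grimme, 1 M) above the minimum at the reactant end of the path at ωB97M-V/def2-TZVP//B3LYP-D3(BJ)/def2-SVP in the gas phase. The blind forecast of 44.0 kcal/mol for the barrier in free energy (low modes after Grimme, 1 M) above the minimum at the reactant end of the path at ωB97M-V/def2-TZVP//B3LYP-D3(BJ)/def2-SVP in the gas phase lies 4.2 kcal/mol under the calculated value. For the step as a whole, the companion figure is a reaction energy in free energy (low modes after Grimme, 1 M) between the minima at the two ends of the path at ωB97M-V/def2-TZVP//B3LYP-D3(BJ)/def2-SVP in the gas phase that comes to -6.7 kcal/mol.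

Next comes the geometry of the two breaking bonds. The optimised reactant has an H4-C4 distance of 1.11 Å at the reactant end of the path and a C10-H10 distance of 1.11 Å. The saddle point has an H4-C4 distance of 1.51 Å at the transition state. The forecast of 1.45 Å for H4-C4 is 0.06 Å shorter than the calculated value and counts as a hit. The other breaking bond stands at a C10-H10 distance of 1.50 Å. The forecast of 1.45 Å for C10-H10 is 0.05 Å shorter than the calculated value and counts as a hit. H4-C4 at the transition state, 1.51 Å, and C10-H10, 1.50 Å, are about the same. The new bond between the hydrogens shows an H4-H10 distance of 1.03 Å at the transition state, on its way to an H4-H10 distance of 0.76 Å at the product end of the path.

The electronic description needs its own definition: by bond order is meant the Wiberg bond order in the IAO basis, by charge the IAO charge, at B3LYP-D3(BJ)/def2-SVP. The three bonds to hydrogen show an H4-C4 bond order of 0.45 at the transition state, a C10-H10 bond order of 0.46 and an H4-H10 bond order of 0.43. On the C4 side of the ring stand a C4-C7 bond order of 1.19 and a C4-C3 bond order of 1.19. On the C10 side stand a C2-C10 bond order of 1.16 and a C10-C1 bond order of 1.19. The two bonds drawn double in the reactant show a C7-C2 bond order of 1.67 and a C1-C3 bond order of 1.66.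

The charges on the two hydrogens and their carbons complete this description. H4 carries 0.14 e on H4 at the reactant end of the path and then 0.03 e on H4 at the transition state. For H10 the same two points give 0.14 e on H10 at the reactant end of the path and 0.04 e on H10 at the transition state. C4 carries -0.24 e on C4 at the reactant end of the path and then -0.15 e on C4 at the transition state. For C10 the two points give -0.25 e on C10 at the reactant end of the path and -0.17 e on C10 at the transition state.

The last part of the answer concerns the course of the bond changes. Along the path the bonds change in one stage. Along the path H4-C4 and C10-H10 change together. For the two breaking bonds, H4-C4 stands at 51% of its change in bond order at the transition state, and C10-H10 stands at 50% of its change in bond order. H4-C4 and C10-H10 are about equally far along at the transition state. For the forming bond, H4-H10 stands at 43% of its change in bond order at the transition state. The three forming and breaking bonds have made 48% of their change in bond order on average. As for the place of the saddle point on the path, the blind forecast that the transition state would be central holds: the transition state is central.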